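`C[C@H:7]1[CH:3]=[C:9](C2CCC2)[CH2:6][S:4]1(=O)=O`

Let us begin with what the drawing gives us. The ring has five atoms, and S4 sits in it with two oxygens on it. Bound to the sulfur we have two different carbons: C7 carries a methyl group and one hydrogen, while C6 is a plain methylene. C3 carries one hydrogen and is double-bonded to C9, and C9 carries the cyclobutyl group. So the double bond joins the two ring atoms that have no bond to sulfur. Here is the reaction as we draw it on the board: `C[C@H:7]1[CH:3]=[C:9](C2CCC2)[CH2:6][S:4]1(=O)=O>>C/[CH:7]=[CH:3]/[C:9](C1CCC1)=[CH2:6].O=[S:4]=O`. As drawn, from left to right, this step is a cheletropic loss of sulfur dioxide from a 3-sulfolene to a diene.

Now we mark up the bonds. C7-S4 breaks and C6-S4 breaks, so the ring loses its sulfur. C7-C3 rises to a double bond, C9-C6 rises to a double bond, and C3-C9 drops to a single bond. The sulfur leaves with its two oxygens, and the chain C7, C3, C9, C6 stays behind as the diene, with the methyl group on C7 and the cyclobutyl group on C9.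

What would we say from the structures alone, with no calculation in hand? The forecaster reasoned that both carbon-sulfur bonds would break through a single transition state with no intermediate. It reasoned that the diene would form as soon as the two bonds had loosened, so the path should run in one stage. The forecaster argued that the methyl group on C7 would support partial radical or cationic character better than the unsubstituted C6 could. It expected C7-S4 to stretch ahead of C6-S4 for that reason. The transition state should have both carbon-sulfur bonds elongated and the diene not yet planar, which would place it near the middle of the path. The forecaster reasoned that two strong carbon-sulfur sigma bonds would have to loosen before the conjugation of the diene could pay back. It guessed a figure for the barrier from that.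

Now we walk along the path and keep our eyes on S4 and its two neighbours. The level is B3LYP-D3(BJ)/def2-SVP in the gas phase and the energies are given in electronic energy, unless something else is named; a barrier is counted from the minimum at the reactant end of the path. By bond order is meant the Wiberg bond order in the IAO basis. Our first stop lies close to the start of the stretch, and there we read the energy and the two bonds to sulfur. At 1% of the stretch of the path in which the bonds change the electronic energy at B3LYP-D3(BJ)/def2-SVP in the gas phase is 4.7 kcal/mol above the minimum at the reactant end of the path, with C7-S4 at 1.92 Å (bond order 0.67), C6-S4 at 1.85 Å (0.72).

The next thing to ask is how high the top of the climb stands. The calculation comes to a barrier in electronic energy above the minimum at the reactant end of the path at B3LYP-D3(BJ)/def2-SVP in the gas phase that comes to 18.7 kcal/mol. Beside it we write a barrier in electronic energy above the minimum at the reactant end of the path at ωB97M-V/def2-TZVP//B3LYP-D3(BJ)/def2-SVP in the gas phase that comes to 33.3 kcal/mol. On the height of the climb, the blind forecast of 33.0 kcal/mol for the barrier in electronic energy above the minimum at the reactant end of the path at B3LYP-D3(BJ)/def2-SVP in the gas phase was 14.3 kcal/mol too high.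

Where along the stretch does that top stand? The transition state lies at 57% of the stretch of the path in which the bonds change. The blind forecast that the transition state would be central holds: judged by how far the bond changes have come, the transition state is central.

Now for the two bonds to sulfur: do they change one after the other, or at once? We can mark a place on the path for each of them. C7-S4 reaches half of its change at 47% of the stretch of the path in which the bonds change, and C6-S4 reaches half of its change at 61% of that stretch. Then we look at the saddle point itself. C7-S4 is further along than C6-S4 at the transition state. As for the sequence, the blind forecast that C7-S4 would change before C6-S4 along the path has the numbers leaning in its favour: they put C7-S4 ahead, though not by enough on every measure for a firm call. The path as a whole gets its own line on the board: the forecast that the path would run in one stage holds: the path runs in one stage.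

Now we step past the saddle point and look at what still ties S4 to its two carbons at the far side of the stretch. At 97% of the stretch of the path in which the bonds change the electronic energy at B3LYP-D3(BJ)/def2-SVP in the gas phase is 9.9 kcal/mol above the minimum at the reactant end of the path, with C7-S4 at 2.85 Å (bond order 0.05), C6-S4 at 2.68 Å (0.11). The point at 97% of that stretch is not the path's end: its energy stands 8.7 kcal/mol above the minimum at the product end of the path. Then comes a reaction energy in electronic energy between the minima at the two ends of the path at B3LYP-D3(BJ)/def2-SVP in the gas phase that comes to 1.2 kcal/mol. With the geometries unchanged, a better level, ωB97M-V/def2-TZVP, gives this step a reaction energy of +13.9 kcal/mol.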